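Two bonds have to be made in `C[N:4]=[N+:2]=[N-:7].CN(C)C(=O)[CH:6]=[C:5](C)C>>CN(C)C(=O)[C@H:6]1[N:7]=[N:2][N:4](C)[C:5]1(C)C`: N4-C5 and N7-C6. Each joins an end of the azide chain to a carbon of the alkene: N4, the end carrying the methyl group, goes to C5, the carbon with two methyl groups, and N7, the unsubstituted end, goes to C6, the carbon carrying the dimethylamide group. The new ring holds C5, C6, N7, N2 and N4, five atoms as drawn. Nothing has to come off either molecule: C5-C6 drops to a single bond, and N4-N2 drops to a single bond.

As drawn, from left to right, this step is a 1,3-dipolar cycloaddition of an azide to an alkene.

How high is the pass between the two molecules and the ring, and what happens to that height when the kind of energy, the method or the surrounding medium is changed? Is there one number for a chemist to carry away, or several?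

Any figure needs its ground rules: the level is ωB97M-V/def2-TZVP//B3LYP-D3(BJ)/def2-SVP in the gas phase, the energies are given in electronic energy and a barrier is counted from the separated molecules, unless something else is named. On those terms the step has an 18.2 kcal/mol barrier above the separated molecules, in electronic energy at ωB97M-V/def2-TZVP//B3LYP-D3(BJ)/def2-SVP in the gas phase. That figure is the starting point for everything that comes next.

Put in zero-point energy and the calculation has a 19.5 kcal/mol barrier above the separated molecules, in electronic energy with zero-point energy at ωB97M-V/def2-TZVP//B3LYP-D3(BJ)/def2-SVP in the gas phase. Enthalpy comes next, with an 18.8 kcal/mol barrier above the separated molecules, in enthalpy at ωB97M-V/def2-TZVP//B3LYP-D3(BJ)/def2-SVP in the gas phase. The free energy of activation is the free-energy gap between the saddle point and the starting molecules, the quantity a rate equation takes as its input. That quantity stands at a 33.1 kcal/mol barrier above the separated molecules, in free energy (harmonic, 1 atm) at ωB97M-V/def2-TZVP//B3LYP-D3(BJ)/def2-SVP in the gas phase. A different treatment of the low modes gives a 33.3 kcal/mol barrier above the separated molecules, in free energy (low modes after Grimme, 1 atm) at ωB97M-V/def2-TZVP//B3LYP-D3(BJ)/def2-SVP in the gas phase. Moving to the other standard state, the harmonic treatment gives a 31.2 kcal/mol barrier above the separated molecules, in free energy (harmonic, 1 M) at ωB97M-V/def2-TZVP//B3LYP-D3(BJ)/def2-SVP in the gas phase. The low-mode treatment on that state gives a 31.4 kcal/mol barrier above the separated molecules, in free energy (low modes after Grimme, 1 M) at ωB97M-V/def2-TZVP//B3LYP-D3(BJ)/def2-SVP in the gas phase.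

Now hold the structures fixed and change only the method. One set of structures, the saddle point and the minima on both sides as optimised at B3LYP-D3(BJ)/def2-SVP, gives a barrier in electronic energy above the separated molecules in the gas phase of 12.1 kcal/mol at B3LYP-D3(BJ)/def2-SVP, 12.1 kcal/mol at B3LYP-D3(BJ)/6-31G(d), 12.2 kcal/mol at PBE0-D3(BJ)/def2-SVP, 17.7 kcal/mol at ωB97X-D/6-311+G(d,p) and 18.2 kcal/mol at ωB97M-V/def2-TZVP. Each swap can be read against the method that made the geometries. First, in electronic energy in the gas phase, the change from B3LYP-D3(BJ)/def2-SVP to B3LYP-D3(BJ)/6-31G(d)//B3LYP-D3(BJ)/def2-SVP moves the barrier, counted from the separated molecules, by 0.0 kcal/mol: the two values count as about the same. Next, in electronic energy in the gas phase, the change from B3LYP-D3(BJ)/def2-SVP to PBE0-D3(BJ)/def2-SVP//B3LYP-D3(BJ)/def2-SVP moves the barrier, counted from the separated molecules, by 0.1 kcal/mol: the two values count as about the same. Then, in electronic energy in the gas phase, the change from B3LYP-D3(BJ)/def2-SVP to ωB97X-D/6-311+G(d,p)//B3LYP-D3(BJ)/def2-SVP raises the barrier, counted from the separated molecules, by 5.6 kcal/mol.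

The last variation surrounds the molecules with a continuum, and the method goes back to the one behind the geometries. Two solvents are on hand, each with two models. For one solvent, at B3LYP-D3(BJ)/def2-SVP, in electronic energy, a conductor-like polarizable continuum model of acetonitrile in place of the gas phase raises the barrier, counted from the separated molecules, by 2.2 kcal/mol. Its second model stands beside it: at B3LYP-D3(BJ)/def2-SVP, in electronic energy, the SMD (solvation model based on density) continuum model of acetonitrile in place of the gas phase raises the barrier, counted from the separated molecules, by 1.1 kcal/mol. For the other solvent, at B3LYP-D3(BJ)/def2-SVP, in electronic energy, a conductor-like polarizable continuum model of toluene in place of the gas phase raises the barrier, counted from the separated molecules, by 1.2 kcal/mol. The second model there completes the set: at B3LYP-D3(BJ)/def2-SVP, in electronic energy, the SMD (solvation model based on density) continuum model of toluene in place of the gas phase moves the barrier, counted from the separated molecules, by 0.2 kcal/mol: the two values count as about the same.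

Where does the step lead once the ring is closed? The ring closure ends with a -14.7 kcal/mol reaction energy between the minima at the two ends of the path, in electronic energy at B3LYP-D3(BJ)/def2-SVP in the gas phase. The same closure shows a -20.8 kcal/mol reaction energy between the minima at the two ends of the path, in electronic energy at ωB97M-V/def2-TZVP//B3LYP-D3(BJ)/def2-SVP in the gas phase.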